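At the reactant end of the path, before any bond has started to change, two molecules are present, and the step as drawn is `COC(=O)[C:3]#[N+:7][S-:9].CC(C)(C)[C:2]#[CH:4]>>COC(=O)[c:3]1[n:7][s:9][cH:4][c:2]1C(C)(C)C`. The step drawn here, read from left to right, is a 1,3-dipolar cycloaddition of a nitrile sulfide to an alkyne.

The nitrile sulfide is `COC(=O)[C:3]#[N+:7][S-:9]`: a chain of three atoms, C3, N7 and S9, in which C3 and N7 are joined by a triple bond and N7 carries the terminal sulfur S9 through a single bond. The drawing puts a formal positive charge on N7 and a formal negative charge on S9. C3 carries the methyl ester group, so the carbonyl carbon of that ester is bonded directly to a reacting atom, and C3 bears no hydrogen. The alkyne is `CC(C)(C)[C:2]#[CH:4]`, a terminal alkyne with its triple bond between C2 and C4. C2 carries the tert-butyl group, whose quaternary carbon is bonded directly to it, and C4 carries one hydrogen. The two ends of the dipole are thus C3 and S9, and the two ends of the alkyne are C2 and C4.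

Two bonds form, and they pair these ends in one particular way: C3-C2 joins the carbon bearing the ester group to the carbon bearing the tert-butyl group, and S9-C4 joins the sulfur to the carbon bearing the hydrogen. No bond breaks. C3-N7 and C2-C4, each a triple bond in the drawn reactants, stay in place and become bonds of the ring in the product, `COC(=O)[c:3]1[n:7][s:9][cH:4][c:2]1C(C)(C)C`. That ring is five-membered, and its atoms run C3, N7, S9, C4, C2 and back to C3. The formal charges on N7 and S9 are absent from the drawn product. The ester group stays on C3, whose ring neighbours are N7 and C2. The tert-butyl group stays on C2, whose ring neighbours are C3 and C4. The hydrogen stays on C4, whose ring neighbours are C2 and S9. The two substituents of the product therefore stand on adjacent ring carbons, linked by the new bond C3-C2, and the ring sulfur is bonded to the ring nitrogen on one side and to the carbon bearing the hydrogen on the other.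

A bond's progress is the share made of its change in Wiberg bond order from end to end of the path; the energies, electronic, in the gas phase, at B3LYP-D3(BJ)/def2-SVP, count from the complex of the two partners. 18.1 kcal/mol is the barrier, -73.6 kcal/mol the reaction energy. At the saddle point C3-C2 measures 2.46 Å (bond order 0.23) and S9-C4 measures 2.66 Å (bond order 0.24). There the two forming bonds have come 19% of their way on the mean; in its class, 205 steps computed alike, the median is 18% and eight of ten lie between 16% and 20%: this step lies at the upper edge of that span, within a point of its end. These steps split at their median reaction energy, -75.4 kcal/mol: the more downhill half has its saddle points at a median of 17%, the other half at 19%: in this class the bonds have come less far at the saddle points of the more downhill steps; this step is of the less downhill half. Three classes, computed alike and ordered by their median reaction energies, each with that median and, behind it, the median of how far the bonds have come at its saddle points: this step's own class, 205 steps: -75.4 kcal/mol, 18%; 37 steps of the kind a transfer of two hydrogens from formic acid to an imine, drawn as one step: -17.3 kcal/mol, 50%; 210 steps of the kind a Diels-Alder reaction of an azine with an alkene: -7.0 kcal/mol, 42%. A next step of this step's class has 2 points to allow for around the class's median: eight of ten or more of its steps keep within that; less far the more downhill that next step is. This step's reaction energy is better taken from ωB97M-V/def2-TZVP, which on the same geometries gives -83.1 kcal/mol. At ωB97M-V/def2-TZVP the median reaction energy for this step's class would be about -83 kcal/mol in place of -75.4 kcal/mol. At ωB97M-V/def2-TZVP the median reaction energy for the Diels-Alder reaction of an azine with an alkene would be about -13 kcal/mol in place of -7.0 kcal/mol.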